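`CC(C)(C)[c:5]1[n:9][n:1](C)[c:7](=O)[o:4]1`

A tert-butyl group sits on C5 and a methyl group on N1 in the step drawn as `CC(C)(C)[c:5]1[n:9][n:1](C)[c:7](=O)[o:4]1>>CC(C)(C)[C:5]#[N+:9][N-:1]C.O=[C:7]=[O:4]`. The step drawn here, read from left to right, is a loss of carbon dioxide from a 1,3,4-oxadiazol-2(3H)-one to a nitrile imine.

The left side is one neutral molecule, `C[n:1]1[n:9][c:5](C(C)(C)C)[o:4][c:7]1=O`, built on a five-membered ring of two carbons, two nitrogens and one oxygen. C7 is the carbonyl carbon of that ring, with its exocyclic oxygen double-bonded to it. The right side holds two molecules, `C[N-:1][N+:9]#[C:5]C(C)(C)C` and `O=[C:7]=[O:4]`. Two ring bonds are gone on that side: C5-O4 breaks and N1-C7 breaks. These two breaks part the ring atoms into two sets, with C5, N9 and N1 in the nitrile imine and C7 and O4 in carbon dioxide. No pair of atoms that is unbonded on the left side is joined on the right, and the new features of the product side are bonds of raised multiplicity between atoms already bonded. C7-O4 rises to a double bond, and C7 then stands at the centre of carbon dioxide with two double bonds to oxygen. C5-N9, a ring bond on the left side, is a triple bond on the right, and C5 bears the tert-butyl group at that end of the nitrile imine. The nitrile imine carries two formal charges, positive on N9 and negative on N1, and the methyl group stands on the negative end. Carbon dioxide carries none.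

In this class one molecule becomes two; each reaction energy is the difference between the separate, relaxed molecules of the two sides: what the product side has, less what the reactant side has; energies, geometries and harmonic frequencies alike come from B3LYP-D3(BJ)/def2-SVP, gas phase; free energies are for ideal gases at 298.15 K, each species at 1 atm. The correction of this step is -16.6 kcal/mol: its reaction energy is 50.8 kcal/mol in electronic energy and 34.2 kcal/mol in free energy. -13.8 kcal/mol is the entropy term by itself: splitting one molecule into two trades vibration for translation and rotation; the rest of the correction, -2.8 kcal/mol, is zero-point energy and thermal enthalpy. Leaving the class aside and counting all 8,144 computed steps in which one molecule becomes two, none larger than 24 non-hydrogen atoms, the corrections have their median at -15.1 kcal/mol; -17.1 kcal/mol to -13.3 kcal/mol holds four in five; a step of an unknown class can go by this: take 15.1 kcal/mol off its electronic reaction energy, give or take 2.0 kcal/mol. That margin comes from the steps counted, most of which lose a small molecule, and does not hold for every class: many steps that split a molecule take off about 18 kcal/mol. Among 111 counted steps of this class the median correction is -16.4 kcal/mol; -16.9 kcal/mol to -15.7 kcal/mol holds four in five; this step's own correction lies inside that range. For a further step of the class: take 16.4 kcal/mol off its electronic reaction energy to obtain the one in free energy; margin 0.7 kcal/mol, that range's farthest reach from its median; neither margin says how accurate a reaction energy is at this level: each measures the spread of the correction. Here the rule by the count of molecules yields 35.7 kcal/mol and the calculation 34.2 kcal/mol: a gap of 1.5 kcal/mol, inside that rule's margin of 2.0 kcal/mol. With the class's median instead, 50.8 kcal/mol less 16.4 kcal/mol makes 34.4 kcal/mol, 0.2 kcal/mol away from the computed 34.2 kcal/mol, inside the class's margin of 0.7 kcal/mol; here the class's rule comes nearer.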